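What could the forecaster see? It saw the structures of the step and the bonds that change, and it saw no number of the calculation. The step is drawn as `C[N-:6][N+:2]#[C:1]C(F)(F)F.c1cncc(C[C:5]#[CH:8])c1>>C[n:6]1[n:2][c:1](C(F)(F)F)[cH:8][c:5]1Cc1cccnc1`. The step drawn here, read from left to right, is a 1,3-dipolar cycloaddition of a nitrile imine to an alkyne. To fix the names, partner A is `C[N-:6][N+:2]#[C:1]C(F)(F)F`, which bears C1, N2 and N6, and partner B is `[CH:8]#[C:5]Cc1cccnc1`, which bears C5 and C8. In partner A the trifluoromethyl group stands on C1 and a methyl group on N6, with N2 between them. In partner B the triple bond joins C8, which carries hydrogen, to C5, which carries the pyridylmethyl group. The bonds that must form are C1-C8 and N6-C5, and they close a five-membered ring.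

What can be reasoned from that drawing alone? The forecaster reasoned that the trifluoromethyl group would pull electron density from C1 and make that end of partner A the electrophilic one. It reasoned that C8 would be the open end of partner B and the end with the larger coefficient in the filled orbital. C1 should then reach toward C8 sooner, and N6 should meet the substituted C5 with a longer distance left at the saddle point. For the barrier, the forecaster argued that the same group would narrow the gap between the empty orbital of partner A and the filled orbital of partner B, and that this would lower the climb. The rigid linear geometry of partner B should work the other way, and the pyridylmethyl group should add a cost at C5. Both new bonds should still be long at the saddle point and partner B only slightly bent. The forecaster concluded that the transition state would be early. It guessed a height for the climb and a length for each forming bond.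

Which of this can be tested, and against what? The path itself has to be known before anything else. Does one saddle point join the two ends? The path runs in one stage, and the saddle point carries a single imaginary frequency of 332i cm-1.

How high is the climb? A convention is needed before any height means anything: unless the sentence names something else, read every energy as electronic energy at ωB97M-V/def2-TZVP on geometries from B3LYP-D3(BJ)/def2-SVP in the gas phase and every barrier as measured from the complex of the two partners. For this step the calculation gives a barrier of 13.8 kcal/mol above the complex of the two partners, in electronic energy at ωB97M-V/def2-TZVP//B3LYP-D3(BJ)/def2-SVP in the gas phase. The blind forecast of 11.0 kcal/mol for the barrier in electronic energy above the complex of the two partners at ωB97M-V/def2-TZVP//B3LYP-D3(BJ)/def2-SVP in the gas phase proved 2.8 kcal/mol too low.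

What of the far end of the path? Its figure is a reaction energy that comes to -112.9 kcal/mol between the minima at the two ends of the path, in electronic energy at ωB97M-V/def2-TZVP//B3LYP-D3(BJ)/def2-SVP in the gas phase.

What does reshaping the partners cost at the saddle point? One of them pays with an electronic distortion energy of partner A of 11.4 kcal/mol at B3LYP-D3(BJ)/def2-SVP in the gas phase. The other pays with an electronic distortion energy of partner B of 4.0 kcal/mol at B3LYP-D3(BJ)/def2-SVP in the gas phase. The contact between the two answers with an electronic interaction energy of -13.9 kcal/mol between the two distorted partners at the transition state at B3LYP-D3(BJ)/def2-SVP in the gas phase.

How long are the forming bonds at that point? The optimised structure has C1-C8 at 2.24 Å at the transition state. The forecast of 2.20 Å for C1-C8 proved 0.04 Å too short, which counts as a hit. For the second forming bond, the same structure has N6-C5 at 2.59 Å. The forecast of 2.45 Å for N6-C5 proved 0.14 Å too short, which counts as a hit. A length needs a scale, and the path ends with C1-C8 at 1.41 Å at the product end of the path and N6-C5 at 1.37 Å.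

How much bonding stands between these atoms at the saddle point? A second measure has to be defined: charges are IAO charges and bond orders are Wiberg bond orders in the IAO basis, at B3LYP-D3(BJ)/def2-SVP. In these terms, the bond order of C1-C8 at the transition state, 0.24, is larger than that of N6-C5, 0.13. The atoms of the coming ring also carry an N2-N6 bond order of 1.59 at the transition state, a C1-N2 bond order of 1.92 and a C8-C5 bond order of 2.64.

Has charge moved between the partners by then? Partner A has taken up 0.04 e of charge at the transition state, and partner B has given up 0.04 e of charge at the transition state.

Which bond carries the motion across the saddle point? C1-C8 makes up 82% of the stretching of the two forming bonds in the imaginary mode, and N6-C5 makes up 18% of the stretching of the two forming bonds in the imaginary mode. Along the path C1-C8 changes before N6-C5.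

How much of each change has happened at the saddle point? C1-C8 stands at 18% of its change in bond order at the transition state, and N6-C5 stands at 11% of its change in bond order. On average the two forming bonds stand at 14% of their change in bond order. The blind forecast that the transition state would be early holds: the transition state is early.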